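`CC(=O)[C@@H:5]1[CH:6]=[CH:1][CH2:7][S:3]1(=O)=O`

How does this ring come apart, and how much does its barrier depend on the calculation we pick?

An acetyl group sits on C5, the ring carbon next to sulfur, in the reaction as drawn: `CC(=O)[C@@H:5]1[CH:6]=[CH:1][CH2:7][S:3]1(=O)=O>>CC(=O)/[CH:5]=[CH:6]\[CH:1]=[CH2:7].O=[S:3]=O`. The step drawn here, read from left to right, is a cheletropic loss of sulfur dioxide from a 3-sulfolene to a diene.

Take the reactant atom by atom. It is a ring of five atoms: S3, C5, C6, C1 and C7, in that order around the ring. S3 carries two oxygens, each drawn with a double bond, and it is bonded to two carbons, C5 and C7. C5 is a stereocentre: it carries the acetyl group, one hydrogen, C6 and S3. C7, on the other side of the sulfur, is a plain methylene carbon with two hydrogens and no substituent. Between these two carbons stands the double bond of the ring, C6-C1, and each of its atoms carries one hydrogen.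

Now the bonds. Both bonds to sulfur are lost: C5-S3 breaks and C7-S3 breaks. The ring opens, and S3 leaves with its two oxygens as `O=S=O`. Among the four carbons, three bonds change order: C5-C6 rises to a double bond, C1-C7 rises to a double bond, and C6-C1 drops to a single bond. In the transition state of the step, the acetyl carbonyl group is s-cis to the forming double bond C5-C6. The new open chain, `[CH2:7]=[CH:1]/[CH:6]=[CH:5]\C(C)=O`, has a methylene end at C7. C5 now bears the acetyl group and one hydrogen and is a stereocentre no longer, and as drawn the acetyl group and C1 stand cis across the new double bond C5-C6.

The geometries come from B3LYP-D3(BJ)/def2-SVP; the barriers, electronic energies in the gas phase, count from the reactant at its lowest located minimum. From B3LYP/def2-SVP to B3LYP-D3(BJ)/def2-SVP this step's barrier goes from 18.2 kcal/mol to 18.4 kcal/mol: by +0.2 kcal/mol. The class's own record, 477 steps computed alike: a median move of 0.0 kcal/mol, eight of ten from -1.0 kcal/mol to +1.1 kcal/mol: this step lies inside that span. The class's median move, 0.0 kcal/mol, is small: what counts on a next step of this class computed alike is the allowance: the barrier at B3LYP/def2-SVP with the median added came within 1.1 kcal/mol of the barrier at B3LYP-D3(BJ)/def2-SVP in eight of ten or more of these steps. Tried on this step: 18.2 kcal/mol expected, 18.4 kcal/mol found at B3LYP-D3(BJ)/def2-SVP: off by 0.2 kcal/mol, inside the allowance. On the same geometries the more reliable ωB97M-V/def2-TZVP gives this step a barrier of 33.4 kcal/mol.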